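`CCC(=O)[C:8]1=[CH:5][O:4][C:7]1(C)C>>CCC(=O)[C:8]([CH:5]=[O:4])=[C:7](C)C`

`C[C:7]1(C)[O:4][CH:5]=[C:8]1c1ccc([N+](=O)[O-])cc1>>C[C:7](C)=[C:8](c1ccc([N+](=O)[O-])cc1)[CH:5]=[O:4]`

Read from left to right, both reactions drawn here are of one class: each is a four-electron ring opening of a 2H-oxete.

The two reactants differ at one position, the group on C8: the propanoyl member carries a propanoyl group there, bonded through its carbonyl carbon, and the 4-nitrophenyl member carries a benzene ring with a nitro group para to the bond to C8. Everything else in the two drawings is the same. Each reactant is a four-membered ring of three carbons and one oxygen, an unsaturated cyclic ether. Going round the ring, C5 bears a hydrogen, is double-bonded to C8 and singly bonded to O4; O4 is bonded to C7, which carries two methyl groups; C7 is bonded in turn to C8. In both reactions one bond breaks, O4-C7, and no bond forms, which opens the ring. O4-C5 rises to a double bond, C8-C7 rises to a double bond, and C5-C8 drops to a single bond. The varied group takes part in none of these bonds. It sits on C8, an atom that stays bonded to C5 and C7 and stands next to C7, one end of the breaking bond. Each product is an open-chain aldehyde, with its formyl group, C5 and O4, on C8 of a new alkene and two methyl groups on C7. The propanoyl member's product also holds a ketone carbonyl; the 4-nitrophenyl member's product holds the nitro-substituted ring on C8.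

A gap is called only where it is larger than 1.0 kcal/mol; each structure is the one optimised at B3LYP-D3(BJ)/def2-SVP, whatever the level of its energy; the zero of both barriers is the reactant at its lowest located minimum; every barrier below is an electronic energy in the gas phase. At B3LYP/def2-SVP, the propanoyl member has a barrier of 20.7 kcal/mol and the 4-nitrophenyl member one of 24.6 kcal/mol; between the two lies a gap of 3.9 kcal/mol, the propanoyl member being the lower. The barriers at B3LYP-D3(BJ)/def2-SVP are 19.7 kcal/mol for the propanoyl member and 23.6 kcal/mol for the 4-nitrophenyl member: the two lie 3.9 kcal/mol apart, and the propanoyl member has the lower barrier. From B3LYP/def2-SVP to B3LYP-D3(BJ)/def2-SVP the propanoyl member's barrier moves by -1.0 kcal/mol and the 4-nitrophenyl member's by -1.0 kcal/mol: taken as the 4-nitrophenyl member's barrier less the propanoyl member's, the gap is +3.9 kcal/mol before the change and after, no move to the tenth. Taking the counted pairs of the class together, 368 pairs of 264 reactions, the sizes of the moves have these medians: 0.5 kcal/mol for a barrier, 0.2 kcal/mol for a gap; for eight of ten gaps the move is 0.4 kcal/mol or less; the order that is called at B3LYP/def2-SVP, in 294 pairs, stands at B3LYP-D3(BJ)/def2-SVP in 290, is turned round in none and is too close to call in 4; this pair is among those counted. For a further pair of this class, the gap at B3LYP/def2-SVP carries over to B3LYP-D3(BJ)/def2-SVP as it is, within 0.4 kcal/mol in eight cases of ten; a barrier by itself moves by 0.5 kcal/mol in the median, at least twice as far as a gap (0.2 kcal/mol); how true either level is lies outside these numbers. The gap of this pair moves by 0.0 kcal/mol, which lies within the 0.4 kcal/mol of eight in ten; the order of the two holds, with the propanoyl member the lower at B3LYP/def2-SVP as at B3LYP-D3(BJ)/def2-SVP.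

How often such an estimate holds was counted on some computed cases of the class; for further cases it may hold less often.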